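In `Clc1ccccc1[C:6]1=[C:1](Cl)[C@H:8]2CC[C@@H:2]1[C:7]2=[O:3]>>[O+:3]#[C-:7].Clc1ccccc1[C:6]1=[CH:2]CC[CH:8]=[C:1]1Cl` the bonds that have to break are C8-C7 and C2-C7, the two that hold the ketone carbon C7 in its bridge. C7 leaves with O3 as carbon monoxide. The ring has to reorganise as well: C8-C1 rises to a double bond, C6-C2 rises to a double bond, and C1-C6 drops to a single bond, while outside that ring C7-O3 rises to a triple bond. Reading the ketone as drawn, the six-membered ring runs through C6, C1, C8, two methylene carbons and C2, and C7 spans C8 and C2. C1 carries a chlorine and C6 carries a chlorophenyl group. Both groups stay where they are in the diene, which keeps that six-membered ring.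

The step drawn here, read from left to right, is a cheletropic loss of carbon monoxide from a cyclic ketone to a diene.

I want a number to plan with, and any computed barrier for this step belongs to a level. How high is the saddle point above the ketone? How far does that number differ from one level to the next on these same structures?

The saddle point and the minima on both sides were optimised at B3LYP-D3(BJ)/def2-SVP, and each other level here is a single point on those structures. Here the level is B3LYP-D3(BJ)/def2-SVP in the gas phase, energies are told in electronic energy and a barrier is measured from the reactant at its lowest located minimum, save where something else is named. The ketone faces a 35.4 kcal/mol barrier in electronic energy above the reactant at its lowest located minimum at B3LYP-D3(BJ)/def2-SVP in the gas phase. The first single point puts the loss of carbon monoxide at a 35.4 kcal/mol barrier in electronic energy above the reactant at its lowest located minimum at M06-2X/6-311+G(d,p)//B3LYP-D3(BJ)/def2-SVP in the gas phase. The second brings a 38.1 kcal/mol barrier in electronic energy above the reactant at its lowest located minimum at ωB97M-V/def2-TZVP//B3LYP-D3(BJ)/def2-SVP in the gas phase. The third comes to a 40.3 kcal/mol barrier in electronic energy above the reactant at its lowest located minimum at ωB97X-D/6-311+G(d,p)//B3LYP-D3(BJ)/def2-SVP in the gas phase.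

Now the other end of the step, the diene and carbon monoxide set against the ketone. What does each level give there? The geometry's own level assigns the step a 12.5 kcal/mol reaction energy in electronic energy between the separate, relaxed molecules of the two sides at B3LYP-D3(BJ)/def2-SVP in the gas phase. The first single point assigns it a 6.9 kcal/mol reaction energy in electronic energy between the separate, relaxed molecules of the two sides at M06-2X/6-311+G(d,p)//B3LYP-D3(BJ)/def2-SVP in the gas phase. The second gives an 8.3 kcal/mol reaction energy in electronic energy between the separate, relaxed molecules of the two sides at ωB97M-V/def2-TZVP//B3LYP-D3(BJ)/def2-SVP in the gas phase. The third gives an 11.7 kcal/mol reaction energy in electronic energy between the separate, relaxed molecules of the two sides at ωB97X-D/6-311+G(d,p)//B3LYP-D3(BJ)/def2-SVP in the gas phase.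

Back to the barrier, with each single point set beside the value from the geometry's own level. For the first single point, from B3LYP-D3(BJ)/def2-SVP to M06-2X/6-311+G(d,p)//B3LYP-D3(BJ)/def2-SVP the barrier, counted from the reactant at its lowest located minimum, moves by 0.0 kcal/mol: the two values count as about the same; both barriers are in electronic energy in the gas phase. For the second, with B3LYP-D3(BJ)/def2-SVP as the reference, ωB97M-V/def2-TZVP//B3LYP-D3(BJ)/def2-SVP gives a barrier, counted from the reactant at its lowest located minimum, that is 2.7 kcal/mol higher, in electronic energy in the gas phase. For the third, with B3LYP-D3(BJ)/def2-SVP as the reference, ωB97X-D/6-311+G(d,p)//B3LYP-D3(BJ)/def2-SVP gives a barrier, counted from the reactant at its lowest located minimum, that is 4.9 kcal/mol higher, in electronic energy in the gas phase.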